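`FC(F)(F)c1cccc([N:9]=[N+:8]=[N-:2])c1.CO/[CH:4]=[CH:3]/C`

The bonds to be made are N9-C4 and N2-C3, in the reaction `FC(F)(F)c1cccc([N:9]=[N+:8]=[N-:2])c1.CO/[CH:4]=[CH:3]/C>>CO[C@@H:4]1[N:9](c2cccc(C(F)(F)F)c2)[N:8]=[N:2][C@H:3]1C`. The drawing has no bond that breaks outright. C4-C3 drops to a single bond, and N9-N8 drops to a single bond.

The step drawn here, read from left to right, is a 1,3-dipolar cycloaddition of an azide to an alkene.

Read the azide from its substituted end. N9 carries the benzene ring, and that ring bears the trifluoromethyl group. N8 is the middle nitrogen, with a formal positive charge, and N2 is the terminal nitrogen, with a formal negative charge. In the alkene, C4 bears the methoxy group and C3 the methyl group, and each of these two carbons also carries one hydrogen. So N9 ends up bonded to the methoxy-bearing carbon, and N2 to the methyl-bearing carbon. The product is drawn with a five-membered ring of three nitrogens and two carbons. N8 and N2 are doubly bonded there, as they are in the azide.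

Three matters stay open on these structures, and each is taken in turn: the place of the transition state, its height, and the sequence of the two new bonds. Two conventions come in here. By bond order is meant the Wiberg bond order in the IAO basis. Unless something else is named, an energy here is an electronic energy at B3LYP-D3(BJ)/def2-SVP in the gas phase and a barrier is counted from the complex of the two partners.

Where does the transition state lie on the path? 36% of the stretch of the path in which the bonds change lies before the transition state. The atoms to look at there are N9, C4, N2 and C3. 36% of the way along the stretch of the path in which the bonds change, the electronic energy at B3LYP-D3(BJ)/def2-SVP in the gas phase lies 19.6 kcal/mol above the complex of the two partners; N9-C4 measures 2.32 Å (bond order 0.22), N2-C3 measures 2.05 Å (0.42).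

How far have the two forming bonds come at that place? At the transition state the two forming bonds stand, on average, at 33% of their change in bond order; under 40% counts as early and over 60% as late, so it is early; the per cent of the stretch measures something else, the place on the way.

How high is the climb? The calculation gives a barrier that comes to 19.6 kcal/mol in electronic energy above the complex of the two partners at B3LYP-D3(BJ)/def2-SVP in the gas phase. Beside it stands a barrier that comes to 24.3 kcal/mol in electronic energy above the complex of the two partners at ωB97M-V/def2-TZVP//B3LYP-D3(BJ)/def2-SVP in the gas phase.

Do N9-C4 and N2-C3 change together, or one after the other? Along the path N2-C3 changes before N9-C4. N2-C3 has made half of its change by 41% of the stretch of the path in which the bonds change, and N9-C4 has made half of its change by 63% of that stretch. The path has a single stage.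

The bond to look at now is N9-C4, which joins the azide nitrogen N9 to the methoxy-bearing carbon C4. 98% of the way along the stretch of the path in which the bonds change, the electronic energy at B3LYP-D3(BJ)/def2-SVP in the gas phase lies 8.9 kcal/mol below the complex of the two partners; N9-C4 measures 1.61 Å (bond order 0.85), N2-C3 measures 1.48 Å (0.97). The point at 98% of that stretch is not the path's end: its energy stands 13.8 kcal/mol above the minimum at the product end of the path. The step has a -22.7 kcal/mol reaction energy in electronic energy between the minima at the two ends of the path at B3LYP-D3(BJ)/def2-SVP in the gas phase.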